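Which bonds change in `C[S:9]Cc1ccccc1Cl.C[CH2:1][Cl:2]>>C[S@@+:9](Cc1ccccc1Cl)[CH2:1]C.[Cl-:2]`, where does the transition state lie and how high is the barrier?

S9 carries a methyl group and a benzyl group. The ring of that benzyl group has six carbons, and a chlorine sits on the ring carbon next to the one that holds the methylene link. C1 is a methylene carbon with a methyl group as its neighbour, and it bears Cl2. S9-C1 forms and C1-Cl2 breaks, so S9 ends with three carbon neighbours and a positive formal charge, while Cl2 leaves as chloride. The step drawn here, read from left to right, is a bimolecular alkylation of a sulfide by an alkyl halide to a sulfonium salt.

From these structures the forecaster reasoned that sulfur would attack C1 from the back side and expel chloride through a single transition state with no intermediate, so the path should run in a single stage. The forecaster argued that a neutral pair turning into an ion pair would cost energy even in the polar medium. The forecaster expected the ortho chlorine of the benzyl group to reduce the nucleophilicity of sulfur slightly, and that should push the barrier somewhat above that of a simple dialkyl sulfide. The ethyl group was thought to add a small further penalty. The forecaster expected C1-Cl2 to stretch well before S9-C1 had formed to any extent, because the leaving group would depart as a stabilized anion. The forecaster reasoned that the charged products would lie above the neutral complex, so the transition state should be late.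

What follows is electronic energy at B3LYP-D3(BJ)/ma-def2-SVP (with p functions on hydrogen) in a conductor-like polarizable continuum model of acetonitrile wherever nothing else is named, with each barrier counted from the complex of the two partners; the geometries were optimised in that medium too. The bond orders are of Wiberg's kind, in the IAO basis.

Where does the transition state lie? The transition state lies at 47% of the stretch of the path in which the bonds change. The blind forecast that the transition state would be late does not hold: the two forming and breaking bonds have made 48% of their change in bond order at the transition state, on average: by that measure (under 40% early, over 60% late) it is central; where it lies on the way, in per cent of the stretch, is another measure.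

How high is the barrier at that point? The step has a 25.4 kcal/mol barrier in electronic energy above the complex of the two partners at ωB97M-V/def2-TZVP//B3LYP-D3(BJ)/ma-def2-SVP (with p functions on hydrogen) in a conductor-like polarizable continuum model of acetonitrile. Beside it stands a 17.8 kcal/mol barrier in electronic energy above the complex of the two partners at B3LYP-D3(BJ)/ma-def2-SVP (with p functions on hydrogen) in a conductor-like polarizable continuum model of acetonitrile. The blind forecast of 24.0 kcal/mol for the barrier in electronic energy above the complex of the two partners at B3LYP-D3(BJ)/ma-def2-SVP (with p functions on hydrogen) in a conductor-like polarizable continuum model of acetonitrile came out 6.2 kcal/mol too high.

As for the shape of the path, the blind forecast that the path would run in one stage holds: the path runs in one stage. Concerning the sequence of the two bonds, the forecast that C1-Cl2 would change before S9-C1 along the path has the numbers leaning in its favour: the bond orders that follow put C1-Cl2 ahead, though not by enough on every measure for a firm call.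

Around C1, at 51% of the stretch of the path in which the bonds change the electronic energy at B3LYP-D3(BJ)/ma-def2-SVP (with p functions on hydrogen) in a conductor-like polarizable continuum model of acetonitrile is 17.7 kcal/mol above the complex of the two partners, with S9-C1 at 2.47 Å (bond order 0.42), C1-Cl2 at 2.47 Å (0.36). Staying with S9, C1 and Cl2, at 95% of that stretch the energy is 4.0 kcal/mol, with S9-C1 at 2.01 Å (bond order 0.86), C1-Cl2 at 2.89 Å (0.05). The point at 95% of that stretch is not the path's end: its energy stands 11.7 kcal/mol above the minimum at the product end of the path. The calculation finds a reaction energy in electronic energy between the minima at the two ends of the path at B3LYP-D3(BJ)/ma-def2-SVP (with p functions on hydrogen) in a conductor-like polarizable continuum model of acetonitrile that comes to -7.7 kcal/mol.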